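Let us put the step on the board: `C1[C@H]2[C@@H](N(N=C2/C(C[N:1]1C)=C/c1ccccc1)CCC)c1ccccc1.C[CH2:2][Br:5]>>CCCN1N=C2/C(=C/c3ccccc3)C[N@+:1](C)([CH2:2]C)C[C@H]2[C@@H]1c1ccccc1.[Br-:5]`. N1 bears a methyl group and two methylene groups, and those two methylene groups belong to a ring. C2 bears a methyl group, two hydrogens and Br5. On the right of the arrow, N1 carries a positive formal charge with four carbons around it, and Br5 stands alone as bromide. So N1-C2 forms and C2-Br5 breaks. As drawn, the step is a displacement of halide from an alkyl halide by a tertiary amine.

How high is the barrier of this step? What does that number become when we change the kind of energy, and what does it become when we move the zero?

Before any number, we fix our terms: barriers start from the separate molecules, as gas-phase electronic energy, except where stated. The energies and geometries are those of the neural network potential OrbMol v2. For our step the calculation shows a 23.4 kcal/mol barrier in electronic energy above the separated molecules. A single initial conformer stands behind the barrier.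

That is the bare electronic energy. The next kind on our board is free energy, and here the low modes need a word. Treating them after Grimme gives each vibration an entropy between that of a harmonic oscillator and that of a free rotor, closer to the rotor the softer the vibration, while zero-point energy and enthalpy stay harmonic. On that treatment this step shows a 37.3 kcal/mol barrier in free energy (low modes treated after Grimme, 298 K, 1 atm) above the separated molecules. Free energy in place of electronic energy lifts the barrier counted from the separate molecules by 13.9 kcal/mol.

Now the zero. We have two partners here, and that gives the zero a second possible place. In electronic energy the step then shows a 27.0 kcal/mol barrier in electronic energy above the partners' complex. From the partners' complex the electronic barrier is 3.6 kcal/mol higher than from the isolated molecules. Back in free energy, we write beside it a 29.3 kcal/mol barrier in free energy above the two partners' complex. The potential was trained to match ωB97M-V with def2-TZVPD.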